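In `N#C[C:5]1=[C:3](C2OCCO2)[C@H:7]2O[C@@H:9]1[CH:4]=[CH:2]2>>N#C[C:5]#[C:3]C1OCCO1.o1[cH:7][cH:2][cH:4][cH:9]1`, the reacting carbons C3 and C5 carry the two substituents: a dioxolane ring on C3 and the cyano group on C5. C3 and C5 share the double bond of one bridge of the bicycle. C7 and C9 are the bridgehead carbons, linked through the ring oxygen and through the bridge of C2 and C4, which carries the other double bond. Each bridgehead is bonded to one substituted carbon, C7 to C3 and C9 to C5. The bonds C7-C3 and C9-C5 break, which releases the alkyne `N#CC#CC1OCCO1` and the furan `c1ccoc1`.

The step drawn here, read from left to right, is a retro-Diels-Alder loss of an alkyne from a 7-oxanorbornadiene to a furan.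

From these structures one would expect the opening of the bicycle and the gain of the furan ring to help the step. The forecaster reasoned that trading two sigma bonds for two further pi bonds would be a costly exchange. It reasoned that the electronic reaction energy should therefore be positive in the gas phase. The forecaster argued that the addition of furan to this alkyne should have a small barrier. It reasoned that the reverse barrier would be that barrier plus the reaction energy.

What follows is electronic energy at ωB97M-V/def2-TZVP on geometries from B3LYP-D3(BJ)/def2-SVP in the gas phase wherever nothing else is named, with each barrier counted from the reactant at its lowest located minimum. The calculation places the saddle point at a 40.2 kcal/mol barrier in electronic energy above the reactant at its lowest located minimum at ωB97M-V/def2-TZVP//B3LYP-D3(BJ)/def2-SVP in the gas phase. The blind forecast of 29.0 kcal/mol for the barrier in electronic energy above the reactant at its lowest located minimum at ωB97M-V/def2-TZVP//B3LYP-D3(BJ)/def2-SVP in the gas phase came out 11.2 kcal/mol too low.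

The same saddle point can be quoted in other kinds of energy. With zero-point energy the calculation gives a 37.8 kcal/mol barrier in electronic energy with zero-point energy above the reactant at its lowest located minimum at ωB97M-V/def2-TZVP//B3LYP-D3(BJ)/def2-SVP in the gas phase. Enthalpy yields a 38.4 kcal/mol barrier in enthalpy above the reactant at its lowest located minimum at ωB97M-V/def2-TZVP//B3LYP-D3(BJ)/def2-SVP in the gas phase. Free energy comes out as a 36.4 kcal/mol barrier in free energy (harmonic, 1 atm) above the reactant at its lowest located minimum at ωB97M-V/def2-TZVP//B3LYP-D3(BJ)/def2-SVP in the gas phase. The treatment of low modes yields a 36.9 kcal/mol barrier in free energy (low modes after Grimme, 1 atm) above the reactant at its lowest located minimum at ωB97M-V/def2-TZVP//B3LYP-D3(BJ)/def2-SVP in the gas phase. The standard state of a free energy names the reference pressure or concentration to which each species is referred, and for dissolved species that reference is a concentration. The other standard state gives a 36.4 kcal/mol barrier in free energy (harmonic, 1 M) above the reactant at its lowest located minimum at ωB97M-V/def2-TZVP//B3LYP-D3(BJ)/def2-SVP in the gas phase and a 36.9 kcal/mol barrier in free energy (low modes after Grimme, 1 M) above the reactant at its lowest located minimum at ωB97M-V/def2-TZVP//B3LYP-D3(BJ)/def2-SVP in the gas phase.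

The barrier can also be followed across levels of theory. On the geometries optimised at B3LYP-D3(BJ)/def2-SVP, the saddle point's and those of the minima on both sides, the barrier in electronic energy above the reactant at its lowest located minimum in the gas phase comes to 31.6 kcal/mol at B3LYP-D3(BJ)/def2-SVP, 30.2 kcal/mol at B3LYP-D3(BJ)/def2-TZVP, 39.4 kcal/mol at ωB97X-D/6-311+G(d,p), 38.9 kcal/mol at ωB97X-D/def2-TZVP and 40.2 kcal/mol at ωB97M-V/def2-TZVP. The first comparison keeps the functional: going from B3LYP-D3(BJ)/def2-SVP to B3LYP-D3(BJ)/def2-TZVP//B3LYP-D3(BJ)/def2-SVP, in electronic energy in the gas phase, lowers the barrier, counted from the reactant at its lowest located minimum, by 1.4 kcal/mol. Two further comparisons change the functional too: going from B3LYP-D3(BJ)/def2-SVP to ωB97X-D/6-311+G(d,p)//B3LYP-D3(BJ)/def2-SVP, in electronic energy in the gas phase, raises the barrier, counted from the reactant at its lowest located minimum, by 7.8 kcal/mol, and going from B3LYP-D3(BJ)/def2-SVP to ωB97X-D/def2-TZVP//B3LYP-D3(BJ)/def2-SVP, in electronic energy in the gas phase, raises the barrier, counted from the reactant at its lowest located minimum, by 7.3 kcal/mol.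

Continuum solvent comes last: going from the gas phase to a conductor-like polarizable continuum model of acetonitrile at B3LYP-D3(BJ)/def2-SVP, in electronic energy, moves the barrier, counted from the reactant at its lowest located minimum, by 0.7 kcal/mol, which counts as about the same, and going from the gas phase to the SMD (solvation model based on density) continuum model of acetonitrile at B3LYP-D3(BJ)/def2-SVP, in electronic energy, moves the barrier, counted from the reactant at its lowest located minimum, by 0.4 kcal/mol, which counts as about the same. The second medium gives a companion pair: going from the gas phase to a conductor-like polarizable continuum model of toluene at B3LYP-D3(BJ)/def2-SVP, in electronic energy, moves the barrier, counted from the reactant at its lowest located minimum, by 0.3 kcal/mol, which counts as about the same, and going from the gas phase to the SMD (solvation model based on density) continuum model of toluene at B3LYP-D3(BJ)/def2-SVP, in electronic energy, moves the barrier, counted from the reactant at its lowest located minimum, by 0.2 kcal/mol, which counts as about the same.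

The step leads to the two separate products. The step has a reaction energy in electronic energy between the minima at the two ends of the path at ωB97M-V/def2-TZVP//B3LYP-D3(BJ)/def2-SVP in the gas phase that comes to 17.0 kcal/mol. The path carries a reaction energy in electronic energy between the minima at the two ends of the path at B3LYP-D3(BJ)/def2-SVP in the gas phase that comes to 11.5 kcal/mol. The calculation reports a reaction energy in electronic energy between the separate, relaxed molecules of the two sides at ωB97M-V/def2-TZVP//B3LYP-D3(BJ)/def2-SVP in the gas phase that comes to 21.8 kcal/mol. The blind forecast of 13.0 kcal/mol for the reaction energy in electronic energy between the separate, relaxed molecules of the two sides at ωB97M-V/def2-TZVP//B3LYP-D3(BJ)/def2-SVP in the gas phase came out 8.8 kcal/mol too low.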